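`F[C:1]F.C[C:4](C1CC1)=[CH2:9]`

Let me read what is drawn. C1 is a carbene carbon with two fluorine atoms on it and nothing else. C4 carries a methyl group and a cyclopropyl group. C9 is a methylene end, double-bonded to C4. The step as drawn is `F[C:1]F.C[C:4](C1CC1)=[CH2:9]>>C[C@:4]1(C2CC2)[C:1](F)(F)[CH2:9]1`. The step drawn here, read from left to right, is an addition of a singlet carbene to an alkene (cyclopropanation).

I list the changes and commit to them. C1-C9 forms. C1-C4 forms. C9-C4 drops to a single bond. No bond is drawn as breaking outright. So C1, C4 and C9 end up in one ring. The cyclopropyl group stays as drawn, on C4. The product is drawn with a defined stereocentre at C4. That is what I have to track.

Now, what should happen? The forecaster reasoned that the two fluorine atoms should tame the carbene. It reasoned that the electron-rich alkene should offset that, and it concluded that the barrier would come from those two effects. The forecaster expected C1-C9 to change before C1-C4, since C9 should be the more nucleophilic end. The forecaster reasoned that the path would run in one stage through one transition state. The forecaster judged that the transition state would be early, since the new bonds should still be long there.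

Now I walk the path from the reactant end. Energies come in here. The level is B3LYP-D3(BJ)/def2-SVP in the gas phase and the energies are given in electronic energy, unless something else is named; a barrier is counted from the complex of the two partners. Bonds get a number too: by bond order is meant the Wiberg bond order in the IAO basis, by charge the IAO charge. I start with C1-C9 and C1-C4, the two bonds that form. 24% into the stretch of the path in which the bonds change, the electronic energy at B3LYP-D3(BJ)/def2-SVP in the gas phase stands at 2.5 kcal/mol above the complex of the two partners; C1-C9 is 2.20 Å long (bond order 0.28), C1-C4 is 2.71 Å long (0.18).

Where does the transition state lie? The transition state comes at 35% of the stretch of the path in which the bonds change. On the question of position, the blind forecast that the transition state would be early holds: judged by how far the bond changes have come at the transition state, 34% on average (under 40% early, over 60% late), the transition state is early; the per cent of the stretch says where it lies on the way, which is another measure.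

How high is the climb to it? The calculation offers a barrier of 8.2 kcal/mol in electronic energy above the complex of the two partners at ωB97M-V/def2-TZVP//B3LYP-D3(BJ)/def2-SVP in the gas phase. Along the path itself I take a barrier of 3.1 kcal/mol in electronic energy above the complex of the two partners at B3LYP-D3(BJ)/def2-SVP in the gas phase. The blind forecast of 10.0 kcal/mol for the barrier in electronic energy above the complex of the two partners at B3LYP-D3(BJ)/def2-SVP in the gas phase was 6.9 kcal/mol too high.

Do C1-C9 and C1-C4 change together or one after the other? The blind forecast that C1-C9 would change before C1-C4 along the path has the numbers leaning in its favour: they put C1-C9 ahead, though not by enough on every measure for a firm call. As for the shape of the path, the forecast that the path would run in one stage does not hold: the path runs in two stages through a single transition state, with no minimum between them.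

I go on to C1-C9 and C1-C4 once more. 76% into the stretch of the path in which the bonds change, the electronic energy at B3LYP-D3(BJ)/def2-SVP in the gas phase stands at 4.7 kcal/mol below the complex of the two partners; C1-C9 is 1.49 Å long (bond order 0.98), C1-C4 is 2.11 Å long (0.62). At 76% of that stretch the path is not yet at its end: the energy there lies 43.6 kcal/mol above the minimum at the product end of the path. The step carries a reaction energy of -48.3 kcal/mol in electronic energy between the minima at the two ends of the path at B3LYP-D3(BJ)/def2-SVP in the gas phase.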